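Let us begin with what the forecaster had in front of it: the drawn structures, the bonds that change, and what was asked. It saw no energy, no distance and no bond order from any calculation. We put the step on the board: `c1ccc(O[C@@:10](C)([NH2+:8][C@@H](C(O)=O)C(SC(c2ccccc2)(c2ccccc2)c2ccccc2)(C)C)[O-:3])cc1.[O:11]=[c:9]1cccc[nH:1]1>>c1c(cccc1)C(SC(C)([C@@H]([NH:8][C@@:10]([OH:3])(Oc1ccccc1)C)C(=O)O)C)(c1ccccc1)c1ccccc1.c1cc[c:9]([OH:11])[n:1]c1`. In kind, the step is a proton relay via 2-pyridone which converts a zwitterionic tetrahedral adduct into the neutral one.

We read the left side first. In the substrate, N8 bears H8 and a positive charge, and O3 on C10 bears a negative charge. C10 also carries a methyl group and a phenoxy group. In the pyridone, H1 sits on N1 and O11 is double-bonded to C9. On the right side, N8 is uncharged, the former H1 sits on O3 and the former H8 sits on O11. So two bonds form, O3-H1 and H8-O11, and two bonds break, N8-H8 and N1-H1.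

Now the reasoning from the structures alone. The forecaster reasoned that the charged adduct would be very high in energy in the gas phase. It reasoned that O3 would be a fiercely basic alkoxide and that the neighbouring ammonium would be a strong acid. The forecaster concluded that neutralising the charges should be strongly downhill. The forecaster expected the barrier to arise mainly from the cost of bringing both transfers into register. It reasoned that the basic alkoxide should hold H1 largely on O3 at the saddle point. The forecaster pictured the pyridone as partly anionic there, and it thought that this would raise the basicity of O11. The forecaster expected H8 to be in flight at the transition state. It thought that O11 would draw the acidic ammonium proton away, so N8-H8 should be stretched beyond its usual length.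

We turn to the calculation. A neural network potential named OrbMol v2 provided the energies and structures. Counting starts at the path's first minimum, in gas-phase electronic energy; in that minimum the molecules form one complex.

How high is the saddle point? This step has a barrier of 4.2 kcal/mol. The blind guess of 3.0 kcal/mol for the barrier ended up 1.2 kcal/mol too low. For the step as a whole we write down a reaction energy of -6.7 kcal/mol from the first minimum to the last, the products staying together as one complex. The barrier counts from one arrangement and conformer of the partners, and a lower one may exist.

Next we look at the bonds themselves. Wiberg bond orders were taken from GFN2-xTB. Take the two carbon-oxygen bonds: we have C10-O3 with a bond order of 1.16 at the saddle point and O11-C9 with a bond order of 1.38.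

Then H1. On the pyridone side we have an N1-H1 separation of 1.05 Å in the path's first minimum and N1-H1 at 1.34 Å in the transition state. The board gets N1-H1 with a bond order of 0.36 beside O3-H1 with a bond order of 0.50. On the side of O3 we note O3-H1 at 0.99 Å at the product end of the path and O3-H1 at 1.16 Å in the transition structure. The forecast of 1.10 Å for O3-H1 came out 0.06 Å too short.

Now H8. On the pyridone side we have H8-O11 at 0.99 Å at the path's end and H8-O11 at 1.50 Å at the transition state. The board gets H8-O11 with a bond order of 0.19 beside N8-H8 with a bond order of 0.68. On the side of N8 we note an N8-H8 separation of 1.04 Å at the path's start and N8-H8 at 1.10 Å at the saddle. The forecast of 1.20 Å for N8-H8 was 0.10 Å too long. The potential approximates ωB97M-V/def2-TZVPD. To match DFT on like steps, the energy of the saddle point was lowered by three tenths of a kcal/mol. Zero-point energy is missing from the electronic energies, while a hydrogen moves in this step.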